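`CC(=O)[C:4]#[N+:8][O-:9].CO/[CH:6]=[CH:5]/C#N`

An acetyl group sits on C4, the carbon end of the nitrile oxide `CC(=O)[C:4]#[N+:8][O-:9]`. C4 is drawn with a triple bond to N8, which bears a formal positive charge and carries O9, the oxygen with the formal negative charge. The reacting chain of this molecule is therefore C4, N8 and O9, and the acetyl group is its one substituent. The partner, `CO/[CH:6]=[CH:5]/C#N`, is an alkene with one group on each end. C6 carries a methoxy group, joined through its oxygen, and one hydrogen; C5 carries a cyano group and one hydrogen. The methoxy and cyano groups stand trans across the double bond between C5 and C6.

The two molecules combine in one step, written in full as `CC(=O)[C:4]#[N+:8][O-:9].CO/[CH:6]=[CH:5]/C#N>>CO[C@@H:6]1[O:9][N:8]=[C:4](C(C)=O)[C@H:5]1C#N`. C4-C5 forms between the carbon of the nitrile oxide and the alkene carbon that bears the cyano group. O9-C6 forms between the oxygen of the nitrile oxide and the alkene carbon that bears the methoxy group. C5-C6 drops to a single bond, and C4-N8 drops to a double bond. N8 and O9 stay bonded to each other.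

The product, `CO[C@@H:6]1[O:9][N:8]=[C:4](C(C)=O)[C@H:5]1C#N`, is an isoxazoline, and every atom of both reactants is present in it. Its five-membered ring runs O9, N8, C4, C5, C6 and back to O9. The acetyl group stays on C4, which is now the carbon of the ring's carbon-nitrogen double bond. The cyano group stays on C5, the ring carbon between C4 and C6. The methoxy group stays on C6, so this ring carbon is bonded to two oxygens, O9 and the methoxy oxygen. C5 and C6 each keep one hydrogen and are drawn as stereocentres.

A card of this reaction's class is counted over 33 reactions that we have computed ourselves, each with a path that joins its two ends; each is, as drawn, a 1,3-dipolar cycloaddition of a nitrile oxide to an alkene; all of them pair a nitrile oxide with an (E)-1,2-disubstituted alkene, and vary in the group on the nitrile oxide's carbon and in the (E) group on the beta carbon of the unsaturated nitrile. The level is ωB97M-V/def2-TZVP//B3LYP-D3(BJ)/def2-SVP in the gas phase, the energies are electronic, and a barrier counts from the separated molecules. From 10.8 kcal/mol to 21.3 kcal/mol run the middle eight tenths of the card's barriers; the median of all is 14.0 kcal/mol. How far such an estimate carries, the members show: left out in turn and given the median of the others, they are missed by 4.5 kcal/mol on the mean; for 9% of them the estimate lies within two kcal/mol. The card's estimate for this reaction, made without it, comes to 15.1 kcal/mol. The calculation gives a barrier of 12.3 kcal/mol. Against the card's middle eight tenths this barrier lies inside the span. At 2.8 kcal/mol too high, the estimate's miss is smaller than the card's mean error of 4.5 kcal/mol. At the saddle point, C4-C5: between 2.04 Å and 2.20 Å in eight of ten of the card's reactions, 2.13 Å by the card's estimate, 2.20 Å in the calculation; O9-C6: between 2.25 Å and 2.45 Å in eight of ten of the card's reactions, 2.31 Å by the card's estimate, 2.32 Å in the calculation. Judged by how far the bond changes have come, the transition state is early.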